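I begin with what the forecaster could see. It saw the structures and the bonds that change. It saw no number from the calculation. I look at the same drawing: `c1c(ccc(c1)OC)-c1c(-c2ccncc2)n(c([c:2]([O-:9])c1)=O)C.[CH3:6][Br:3]>>c1c(OC)ccc(c1)-c1c[c:2](c(=O)n(c1-c1ccncc1)C)[O:9][CH3:6].[Br-:3]`.

As drawn, the step is a substitution of halide by an aryloxide.

O9 carries the negative charge and sits on C2. C2 is a ring carbon next to the ring carbonyl. C6 is a methyl carbon bonded to Br3. Two bonds are at stake. O9-C6 forms. C6-Br3 breaks. In the product C2 bears a methoxy group, and Br3 is a bromide ion.

Now the forecaster's reasoning. The forecaster judged O9 a delocalised anion, less basic than an alkoxide. It reasoned that the charge would spread into the ring. The forecaster pictured the two partners bound to each other by that charge. The barrier would have to be climbed out of that well. For a stabilised oxygen anion, the transition state should lie near the energy of the separated partners. The forecaster reasoned that the step would release only moderate energy. It inferred a slightly early, fairly symmetric transition state. From that picture, C6-Br3 should be stretched at the transition state. O9-C6 should stand clearly longer there than in the product.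

Now I turn to the calculation. Both energies and geometries were computed with OrbMol v2, which is a neural network potential. For the energies, barriers count from the complex of both partners, as gas-phase electronic energy, where nothing else is named.

How high is the step? The calculation arrives at a barrier that comes to 12.9 kcal/mol. The blind guess of 14.5 kcal/mol for the barrier was 1.6 kcal/mol too high. The barrier is that of one starting conformer.

Now the shape at the saddle point. I start with the atoms around the methyl carbon. The geometry shows an angle O9-C6-Br3 of 178° at the transition state.

Bond orders come next. Bond orders (Wiberg) and charges stem from GFN2-xTB. The saddle point shows a bond order of 0.34 for O9-C6 at the transition state and a bond order of 0.56 for C6-Br3. I also check the oxygen's bond to the ring, and I find a bond order of 1.38 for C2-O9.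

I keep the lengths for last. I take the forming bond. The computed structure shows O9-C6 of length 2.00 Å at the saddle point. The guess of 2.00 Å for O9-C6 was right to the printed digit. Beside it I set O9-C6 measuring 1.43 Å at the product end of the path.

Then the breaking bond. I begin with C6-Br3 at 1.96 Å in the path's first minimum. The saddle point then has a C6-Br3 length of 2.36 Å in the transition structure. The forecast of 2.28 Å for C6-Br3 proved 0.08 Å too short. The potential aims to copy ωB97M-V in def2-TZVPD.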